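I have one step in front of me: `C[N:8]([CH2:5][CH:7]=[CH2:2])[C:6](c1cc(F)cc(F)c1)=[CH2:4]>>C/[N:8]=[C:6](/c1cc(F)cc(F)c1)[CH2:4][CH2:2][CH:7]=[CH2:5]`. The forecaster pictured the allyl group on N8 moving across to C4 in a single concerted move.

I read the drawing for myself before going on. N8 carries a methyl group, the allyl chain through C5, and C6. C6 carries the ring with its two fluorines and a double bond to the methylene end C4. The allyl chain runs from C5 through C7 to C2, with its double bond between C7 and C2. Counting along the reacting atoms, C4, C6, N8, C5, C7 and C2 make a chain of six atoms. On the product side, C4-C2 forms and N8-C5 breaks. C6-N8 rises to a double bond and C4-C6 drops to a single bond. C5-C7 rises to a double bond and C7-C2 drops to a single bond. As drawn, from left to right, this step is a Claisen-type [3,3]-sigmatropic rearrangement of an allyl vinyl or allyl aryl ether, sulfide or amine.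

Now the forecaster's line of thought. The forecaster reasoned that a conjugated nitrogen-carbon double bond would replace a weaker enamine double bond. It argued that the methyl and aryl groups would stabilise the growing imine character. A chair path should then be comfortable for a thermal rearrangement. The boat path was the one in question. The forecaster reasoned that the boat would set the two three-atom fragments eclipsed over one another. The forecaster expected that arrangement to put the barrier above the chair value.

On geometry, the forecaster expected a rather long forming bond C4-C2. It expected only moderate stretching of the breaking bond N8-C5. A downhill step through a six-membered cycle should have its transition state close to the middle. The forecaster reasoned that the two bonds would have come about equally far. It concluded that the transition state would be central.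

Now the calculation. What follows is electronic energy at ωB97M-V/def2-TZVP on geometries from B3LYP-D3(BJ)/def2-SVP in the gas phase, with each barrier counted from the reactant at its lowest located minimum, wherever nothing else is named.

How high is the step? The calculation gives a barrier that comes to 45.5 kcal/mol in electronic energy above the reactant at its lowest located minimum at ωB97M-V/def2-TZVP//B3LYP-D3(BJ)/def2-SVP in the gas phase. The blind forecast of 31.0 kcal/mol for the barrier in electronic energy above the reactant at its lowest located minimum at ωB97M-V/def2-TZVP//B3LYP-D3(BJ)/def2-SVP in the gas phase was 14.5 kcal/mol too low.

I take the new bond next. The path closes with a C4-C2 distance of 1.55 Å at the product end of the path. The optimised saddle point has a C4-C2 distance of 2.36 Å at the transition state. The forecast of 2.25 Å for C4-C2 was 0.11 Å too short, which counts as a hit.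

Now the bond that breaks. The path opens with an N8-C5 distance of 1.46 Å at the reactant end of the path. The same saddle point has an N8-C5 distance of 2.14 Å at the transition state. The forecast of 2.05 Å for N8-C5 was 0.09 Å too short, which counts as a hit.

Lengths alone leave me wanting a second measure. The bond orders are of Wiberg's kind, in the IAO basis and the charges are IAO charges, at B3LYP-D3(BJ)/def2-SVP. For the two drawn bonds I note a C4-C2 bond order of 0.33 at the transition state and an N8-C5 bond order of 0.39. On the side of C6 I find a C6-N8 bond order of 1.41 and a C4-C6 bond order of 1.44. On the side of C7 I find a C5-C7 bond order of 1.44 and a C7-C2 bond order of 1.52.

I check the charges at the two ends of the breaking bond. The path opens with N8 with a charge of -0.18 e at the reactant end of the path and C5 with a charge of -0.14 e. In the calculation the saddle point carries N8 with a charge of -0.28 e at the transition state and C5 with a charge of -0.20 e.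

Now the look of the whole path. The path has a single stage. Along the path C4-C2 lags behind N8-C5. C4-C2 stands at 34% of its change in bond order at the transition state, and N8-C5 stands at 61% of its change in bond order. That is a wider gap than the forecaster expected in guessing that the two bonds would have come about equally far. On average the two forming and breaking bonds stand at 47% of their change in bond order. The blind forecast that the transition state would be central holds: the transition state is central.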